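`O=C(C(F)(F)F)/[CH:6]=[S+:7]/[O-:2].FC(F)C[C:4]#[CH:3]`

Five atoms, C6, S7, O2, C3 and C4, make up the ring in which the bonds change in `O=C(C(F)(F)F)/[CH:6]=[S+:7]/[O-:2].FC(F)C[C:4]#[CH:3]>>O=C(C(F)(F)F)[C@@H:6]1[S:7][O:2][CH:3]=[C:4]1CC(F)F`. In the sulfine, C6 is doubly bonded to S7, and S7 carries O2; S7 has the formal positive charge and O2 the formal negative one. C6 also bears a hydrogen and a carbonyl group with a trifluoromethyl group on it. In the alkyne, C4 and C3 share the triple bond, C3 ends the chain, and C4 carries the side chain with its two fluorines. Two bonds form, C6-C4 and O2-C3, and they close the ring. C6-S7 drops to a single bond, and the triple bond C4-C3 becomes a double bond.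

The step drawn here, read from left to right, is a 1,3-dipolar cycloaddition of a sulfine (a thiocarbonyl oxide) to an alkyne. This sulfine has two forms, and this step starts from the one with the larger group on carbon across from the oxygen; its barrier and reaction energy count from that form alone.

How high is the barrier of this step? Which number belongs to which kind of energy, which level and which medium?

A first number needs a convention: unless something else is named, barriers are counted from the separated molecules and given in electronic energy, in the gas phase, at ωB97M-V/def2-TZVP//B3LYP-D3(BJ)/def2-SVP. The calculation places the step at a 22.9 kcal/mol barrier in electronic energy above the separated molecules at ωB97M-V/def2-TZVP//B3LYP-D3(BJ)/def2-SVP in the gas phase. Next on the ladder of energies comes a 24.0 kcal/mol barrier in electronic energy with zero-point energy above the separated molecules at ωB97M-V/def2-TZVP//B3LYP-D3(BJ)/def2-SVP in the gas phase. The third rung holds a 23.5 kcal/mol barrier in enthalpy above the separated molecules at ωB97M-V/def2-TZVP//B3LYP-D3(BJ)/def2-SVP in the gas phase. The fourth rung holds a 37.8 kcal/mol barrier in free energy (harmonic, 1 atm) above the separated molecules at ωB97M-V/def2-TZVP//B3LYP-D3(BJ)/def2-SVP in the gas phase. A new treatment of the vibrations gives a 38.5 kcal/mol barrier in free energy (low modes after Grimme, 1 atm) above the separated molecules at ωB97M-V/def2-TZVP//B3LYP-D3(BJ)/def2-SVP in the gas phase. For a dissolved species, the standard state of a free energy is the fixed concentration to which its value refers. With that reference, the saddle point stands at a 36.0 kcal/mol barrier in free energy (harmonic, 1 M) above the separated molecules at ωB97M-V/def2-TZVP//B3LYP-D3(BJ)/def2-SVP in the gas phase. The companion figure is a 36.6 kcal/mol barrier in free energy (low modes after Grimme, 1 M) above the separated molecules at ωB97M-V/def2-TZVP//B3LYP-D3(BJ)/def2-SVP in the gas phase.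

The structures now stay fixed while the method changes: the barrier in electronic energy above the separated molecules in the gas phase, always with the saddle point and the minima on both sides as optimised at B3LYP-D3(BJ)/def2-SVP, comes to 10.9 kcal/mol at B3LYP-D3(BJ)/def2-SVP, 10.4 kcal/mol at B3LYP-D3(BJ)/6-31G(d), 16.9 kcal/mol at M06-2X/6-311+G(d,p), 22.8 kcal/mol at M06-2X/def2-TZVP and 22.9 kcal/mol at ωB97M-V/def2-TZVP. Each alternative can be held against the level of the geometries. Taking them in turn, set against B3LYP-D3(BJ)/def2-SVP, B3LYP-D3(BJ)/6-31G(d)//B3LYP-D3(BJ)/def2-SVP moves the barrier, counted from the separated molecules, by 0.5 kcal/mol: the two values count as about the same; both barriers are in electronic energy in the gas phase. Next, set against B3LYP-D3(BJ)/def2-SVP, M06-2X/6-311+G(d,p)//B3LYP-D3(BJ)/def2-SVP raises the barrier, counted from the separated molecules, by 6.0 kcal/mol; both barriers are in electronic energy in the gas phase. Then, set against B3LYP-D3(BJ)/def2-SVP, M06-2X/def2-TZVP//B3LYP-D3(BJ)/def2-SVP raises the barrier, counted from the separated molecules, by 11.9 kcal/mol; both barriers are in electronic energy in the gas phase.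

Two continuum models of each of two solvents remain. For the first solvent, going from the gas phase to a conductor-like polarizable continuum model of toluene at B3LYP-D3(BJ)/def2-SVP, in electronic energy, raises the barrier, counted from the separated molecules, by 1.8 kcal/mol, and going from the gas phase to the SMD (solvation model based on density) continuum model of toluene at B3LYP-D3(BJ)/def2-SVP, in electronic energy, raises the barrier, counted from the separated molecules, by 1.7 kcal/mol. For the second solvent, going from the gas phase to a conductor-like polarizable continuum model of acetonitrile at B3LYP-D3(BJ)/def2-SVP, in electronic energy, raises the barrier, counted from the separated molecules, by 3.2 kcal/mol, and going from the gas phase to the SMD (solvation model based on density) continuum model of acetonitrile at B3LYP-D3(BJ)/def2-SVP, in electronic energy, raises the barrier, counted from the separated molecules, by 2.6 kcal/mol.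

The path ends at the closed ring. The step has a reaction energy of -56.3 kcal/mol in electronic energy between the minima at the two ends of the path at B3LYP-D3(BJ)/def2-SVP in the gas phase. The ring closure carries a reaction energy of -47.3 kcal/mol in electronic energy between the minima at the two ends of the path at ωB97M-V/def2-TZVP//B3LYP-D3(BJ)/def2-SVP in the gas phase.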